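Which bonds does the step `C/[N+:8]([O-:4])=[CH:9]/c1ccccc1F.FC(F)(F)[C:3]#[CH:1]>>C[N:8]1[O:4][C:3](C(F)(F)F)=[CH:1][C@H:9]1c1ccccc1F` make and break between its labelled atoms, and what does it make of each molecule?

C9-C1 and O4-C3 have to be made, and no bond is drawn as broken outright. The step drawn here, read from left to right, is a 1,3-dipolar cycloaddition of a nitrone to an alkyne.

The nitrone `C/[N+:8]([O-:4])=[CH:9]/c1ccccc1F` is a chain of three atoms, O4, N8 and C9. O4 bears a negative formal charge and N8 a positive one. N8 also carries a methyl group and is double-bonded to C9. C9 carries one hydrogen and a phenyl ring with a fluorine on the ring carbon next to the point of attachment.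

The alkyne `FC(F)(F)[C:3]#[CH:1]` has a triple bond between C1 and C3. C1 is the terminal carbon and carries a hydrogen, and C3 carries the trifluoromethyl group.

In the product `C[N:8]1[O:4][C:3](C(F)(F)F)=[CH:1][C@H:9]1c1ccccc1F`, the new bond C9-C1 joins the aryl-bearing carbon of the nitrone to the terminal carbon of the alkyne. The new bond O4-C3 joins the oxygen to the carbon that bears the trifluoromethyl group. These two bonds close a ring of five atoms, in the order N8, O4, C3, C1, C9.

C9-N8 drops to a single bond, and C1-C3 becomes a double bond inside the ring. The product is a neutral molecule with no formal charge on N8 or O4. C9 now has four different substituents and is drawn as one stereocentre of defined configuration.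

The geometries come from B3LYP-D3(BJ)/def2-SVP and stay the same at both levels; each reaction energy is taken between the separate, relaxed molecules of the two sides; all energies are electronic energies in the gas phase. This step's reaction energy reads -48.1 kcal/mol at M06-2X/def2-TZVP and -51.3 kcal/mol at ωB97M-V/def2-TZVP; the shift is -3.2 kcal/mol. For this class (416 counted steps), the shift has a median of -2.8 kcal/mol, eight of ten from -3.7 kcal/mol to -1.9 kcal/mol; this step, one of those counted, lies inside that span. As to a further step of the class, the reaction energy at ωB97M-V/def2-TZVP is estimated as the one at M06-2X/def2-TZVP less 2.8 kcal/mol, with a margin of 0.9 kcal/mol, as far as that span reaches from the median; that margin is on the change of level alone. On this step: -48.1 kcal/mol less 2.8 kcal/mol gives -50.9 kcal/mol; at ωB97M-V/def2-TZVP the calculation gives -51.3 kcal/mol, a gap of 0.4 kcal/mol, inside the margin.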